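Both reactions keep one substrate, `C(Br)CO/N=C1/C(c2[c:5](n(c3c2cccc3Br)C)[O-:8])=Nc2c1cccc2`, with its formal negative charge on O8 and with O8 bonded to C5. The two bromine atoms of the substrate carry no label, and they stay bonded as they are on both sides of the reaction. The reaction with bromomethane is drawn as `[c:5]1(c(c2c(c(ccc2)Br)n1C)C1=Nc2c(/C1=N\OCCBr)cccc2)[O-:8].[CH3:9][Br:1]>>N1=C(/C(=N/OCCBr)c2ccccc21)c1c2c(n(C)[c:5]1[O:8][CH3:9])c(Br)ccc2.[Br-:1]`. The same bonds change with bromoethane: O8-C9 forms, C9-Br1 breaks, and a bromide ion is one of the products. Each step is a displacement of halide from an alkyl halide by an aryloxide.

What, then, differs between the two reactions? Only the partner does, `[CH3:9][Br:1]` in one and `C[CH2:9][Br:1]` in the other. In bromomethane, C9 carries three hydrogens besides Br1. In bromoethane, C9 carries two hydrogens and a methyl group besides Br1. The change therefore sits on C9 itself, the one atom shared by the forming bond and the breaking bond.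

This leaves two questions open. What does a methyl group on C9 do to the barrier? And what does it do to the two bonds at C9 in the transition state?

Take the barrier.

Energies are gas-phase electronic energy, counted from the complex of both partners, if nothing else is said.

OrbMol v2 (a neural network potential) supplied the geometries and energies.

In the calculation, from the bromomethane member to the bromoethane member the barrier goes up by 5.0 kcal/mol, from 17.1 kcal/mol to 22.1 kcal/mol. The path was traced from a single starting conformer.

Now the transition states, one bond at a time. The new bond comes from O8 of the unchanged substrate to C9, the carbon that bears the change. How long is O8-C9 in each member? O8-C9 at the transition state of the bromomethane member, 1.98 Å, and that bond at the transition state of the bromoethane member, 2.00 Å, are about the same.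

The other bond at C9 is C9-Br1, the one that breaks in both reactions. How long is it in each member? C9-Br1 at the transition state of the bromoethane member, 2.56 Å, is longer than that bond at the transition state of the bromomethane member, 2.42 Å. The potential imitates ωB97M-V/def2-TZVPD.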